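`C[C:5](C)=[O+:1][O-:3].CC1([SH:6])CC1`

Which bonds have to be made and which broken at C5, S6, O3 and H6 in `C[C:5](C)=[O+:1][O-:3].CC1([SH:6])CC1>>CC1([S:6][C:5](C)(C)[O:1][OH:3])CC1`? As drawn, from left to right, this step is an addition of the S-H bond of a single thiol molecule across a carbonyl oxide, computed in the gas phase. Read the two sides of the arrow and you have your answer: C5-S6 and O3-H6 are new on the product side, and S6-H6 is gone. Where does H6 end up? It passes from S6 to O3. Now look at the left side. In the carbonyl oxide, C5 carries two methyl groups and is double-bonded to O1. O1 bears a formal positive charge and is joined to O3, which bears a formal negative charge. And the partner? It is a thiol: S6 holds H6 and stands on a carbon of a three-membered ring, and that ring carbon also carries a methyl group. Now turn to the right side, where you find one neutral molecule. C5-O1 drops to a single bond, and C5 has four single bonds: to its two methyl groups, to O1 and to S6. What has become of S6? It is a sulfide sulfur, bonded to C5 and to the ring carbon. O1 links C5 to O3, and O3 carries the former H6, which makes a hydroperoxide group.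

The comparison is of electronic energies in the gas phase; by reaction energy is meant the difference between the separate, relaxed molecules of the two sides; both levels are run on one set of geometries, from B3LYP-D3(BJ)/def2-SVP. From M06-2X/def2-TZVP to ωB97M-V/def2-TZVP this step's reaction energy goes from -44.3 kcal/mol to -43.0 kcal/mol: a shift of +1.3 kcal/mol. For this class (92 counted steps), the median shift is +0.9 kcal/mol, with eight of ten between +0.7 kcal/mol and +1.2 kcal/mol; this step, one of those counted, lies over that span. For a further step of this class, the reaction energy at ωB97M-V/def2-TZVP is estimated as the one at M06-2X/def2-TZVP plus 0.9 kcal/mol, usually to within 0.3 kcal/mol, that span's farthest reach from its median; that margin is on the change of level alone. Applied to this step, the rule turns -44.3 kcal/mol into -43.4 kcal/mol (plus 0.9 kcal/mol), against -43.0 kcal/mol at ωB97M-V/def2-TZVP, a gap of 0.4 kcal/mol, outside the margin; the rule aside, 1.3 kcal/mol separates the value at M06-2X/def2-TZVP from the value at ωB97M-V/def2-TZVP.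

How often such an estimate holds was counted on some computed cases of the class; for further cases it may hold less often.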